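`CC(C)(C)[C@H:2]([CH:5]=[CH2:9])[S:7][C:3]#[N:6]>>CC(C)(C)/[CH:2]=[CH:5]/[CH2:9][N:6]=[C:3]=[S:7]`

`C1CCC([C@@H:2]([CH:5]=[CH2:9])[S:7][C:3]#[N:6])C1>>C1CCC(/[CH:2]=[CH:5]/[CH2:9][N:6]=[C:3]=[S:7])C1`

The pair shown is made of two reactions of a single class: each time, from left to right as drawn, a [3,3]-sigmatropic rearrangement of an allylic cyanate or thiocyanate to an isocyanate or isothiocyanate.

The single change between the two structures is the group on C2: in the tert-butyl member a quaternary carbon bearing three methyl groups, in the cyclopentyl member one carbon of a saturated ring of five carbons. On the left-hand side each member is an allylic thiocyanate: C2 carries that group, one hydrogen, the sulfur S7 and the vinyl unit of C5 and C9, and S7 is capped by the cyano group of C3 and N6. On the right-hand side each member is an allylic isothiocyanate, with the chain of N6, C3 and S7 standing on the methylene carbon C9 and a trans double bond between C2 and C5. For both members, the right-hand side has the new bond N6-C9, and S7-C2 is lost. C3-S7 rises to a double bond, as does C2-C5; C5-C9 drops to a single bond, and N6-C3 drops from a triple to a double bond. On each side the changed group stands directly on C2, one of the atoms whose bonds change.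

A difference of 1.0 kcal/mol or less is too close to call; above that, the lower reaction energy is the more negative or less positive one; the reaction energies compared are electronic ones, for the gas phase; a reaction energy is, for both members, the difference between the reactant and the product, each at its lowest located minimum, left-hand side subtracted from right-hand side; at neither level is a structure relaxed again: reactants and products stand as optimised at B3LYP-D3(BJ)/def2-SVP. Taken at M06-2X/def2-TZVP, the reaction energy is -7.7 kcal/mol in the tert-butyl member's case and -6.6 kcal/mol in the cyclopentyl member's; the difference comes to 1.1 kcal/mol, and the lower value belongs to the tert-butyl member. The tert-butyl member has a reaction energy of -5.5 kcal/mol at ωB97M-V/def2-TZVP, the cyclopentyl member one of -4.4 kcal/mol; the two differ by 1.1 kcal/mol, with the tert-butyl member the lower. The difference, the cyclopentyl member's reaction energy less the tert-butyl member's, is what a formal exchange would cost or give: the cyclopentyl member's reaction forwards together with the tert-butyl member's backwards. From M06-2X/def2-TZVP to ωB97M-V/def2-TZVP, +2.2 kcal/mol is the shift of the tert-butyl member's reaction energy and +2.2 kcal/mol that of the cyclopentyl member's: the difference stays at +1.1 kcal/mol, the same to the tenth. The count for this class covers 212 pairs built from 155 reactions: by size, reaction energies shift by 1.6 kcal/mol in the median and differences change by 0.4 kcal/mol; eight in ten differences change by no more than 0.7 kcal/mol; of 150 pairs with a lower member at M06-2X/def2-TZVP, that member is still the lower at ωB97M-V/def2-TZVP in 143, the other one in none, and the call is too close in 7; this pair was itself counted for the class. If a further pair from the class is to be judged, take the difference at ωB97M-V/def2-TZVP to be its value at M06-2X/def2-TZVP: within 0.7 kcal/mol of that value eight times out of ten; in 143 of the 150 ranked pairs the lower member stays the same; single reaction energies are shifted at least twice as much, 1.6 kcal/mol against 0.4 kcal/mol in the median; the accuracy of either level is not what these counts test. The rule holds exactly here: the difference is the same to the tenth at both settings; at M06-2X/def2-TZVP as at ωB97M-V/def2-TZVP, the lower reaction energy belongs to the tert-butyl member.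

How often such an estimate holds was counted on some computed cases of the class; for further cases it may hold less often.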